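Question: how far does the barrier of this step differ from level to level of theory when the structures stay the same?

Read from the drawing `CC[C:5]#[N+:7][N-:6]c1ccccc1.C[C:3]#[CH:4]>>CC[c:5]1[n:7][n:6](-c2ccccc2)[c:3](C)[cH:4]1`, C5 carries an ethyl group and stands in a triple bond to N7, which bears the formal positive charge. Next to N7 is N6, with the formal negative charge and a phenyl group. In the alkyne, C3 carries a methyl group and C4 a hydrogen. On the right, C5, N7, N6, C3 and C4 stand in a five-membered ring, and the two new bonds are C5-C4 and N6-C3.

The step drawn here, read from left to right, is a 1,3-dipolar cycloaddition of a nitrile imine to an alkyne.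

The saddle point and the minima on both sides were optimised at B3LYP-D3(BJ)/def2-SVP in gas phase, and every other level is a single point on those structures. Three questions are open. How high is the barrier at each level? What reaction energy does each level give? How far does each barrier lie from the value at the geometry's own level?

The setting, unless another is named: electronic energy, B3LYP-D3(BJ)/def2-SVP, the gas phase, with a barrier measured from the separated molecules.

The reference value is a 3.7 kcal/mol barrier at B3LYP-D3(BJ)/def2-SVP in the gas phase, in electronic energy, above the separated molecules. The first single point on these structures gives a 2.0 kcal/mol barrier at B3LYP-D3(BJ)/6-31G(d)//B3LYP-D3(BJ)/def2-SVP in the gas phase, in electronic energy, above the separated molecules. The second brings a 5.8 kcal/mol barrier at B3LYP-D3(BJ)/def2-TZVP//B3LYP-D3(BJ)/def2-SVP in the gas phase, in electronic energy, above the separated molecules. A new name among the levels enters with a 3.6 kcal/mol barrier at PBE0-D3(BJ)/def2-SVP//B3LYP-D3(BJ)/def2-SVP in the gas phase, in electronic energy, above the separated molecules. The same name with the basis set of the second single point gives a 5.2 kcal/mol barrier at PBE0-D3(BJ)/def2-TZVP//B3LYP-D3(BJ)/def2-SVP in the gas phase, in electronic energy, above the separated molecules. A final single point, with a name and a basis set of its own, gives a 7.3 kcal/mol barrier at M06-2X/6-311+G(d,p)//B3LYP-D3(BJ)/def2-SVP in the gas phase, in electronic energy, above the separated molecules.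

Now the reaction energies, in the same order of levels. The geometry's own level has a -104.1 kcal/mol reaction energy at B3LYP-D3(BJ)/def2-SVP in the gas phase, in electronic energy, between the separate, relaxed molecules of the two sides. The first single point has a -105.3 kcal/mol reaction energy at B3LYP-D3(BJ)/6-31G(d)//B3LYP-D3(BJ)/def2-SVP in the gas phase, in electronic energy, between the separate, relaxed molecules of the two sides. Next comes a -96.2 kcal/mol reaction energy at B3LYP-D3(BJ)/def2-TZVP//B3LYP-D3(BJ)/def2-SVP in the gas phase, in electronic energy, between the separate, relaxed molecules of the two sides. The third single point brings a -114.5 kcal/mol reaction energy at PBE0-D3(BJ)/def2-SVP//B3LYP-D3(BJ)/def2-SVP in the gas phase, in electronic energy, between the separate, relaxed molecules of the two sides. The fourth gives a -108.0 kcal/mol reaction energy at PBE0-D3(BJ)/def2-TZVP//B3LYP-D3(BJ)/def2-SVP in the gas phase, in electronic energy, between the separate, relaxed molecules of the two sides. The fifth closes the series with a -103.7 kcal/mol reaction energy at M06-2X/6-311+G(d,p)//B3LYP-D3(BJ)/def2-SVP in the gas phase, in electronic energy, between the separate, relaxed molecules of the two sides.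

That leaves the third question, the barriers set against the geometry's own level, once more in the same order. For the first single point, with B3LYP-D3(BJ)/def2-SVP as the reference, B3LYP-D3(BJ)/6-31G(d)//B3LYP-D3(BJ)/def2-SVP gives a barrier, counted from the separated molecules, that is 1.7 kcal/mol lower, in electronic energy in the gas phase. For the second, with B3LYP-D3(BJ)/def2-SVP as the reference, B3LYP-D3(BJ)/def2-TZVP//B3LYP-D3(BJ)/def2-SVP gives a barrier, counted from the separated molecules, that is 2.1 kcal/mol higher, in electronic energy in the gas phase. For the third, with B3LYP-D3(BJ)/def2-SVP as the reference, PBE0-D3(BJ)/def2-SVP//B3LYP-D3(BJ)/def2-SVP moves the barrier, counted from the separated molecules, by no more than 0.1 kcal/mol, in electronic energy in the gas phase: the two values count as about the same. For the fourth, with B3LYP-D3(BJ)/def2-SVP as the reference, PBE0-D3(BJ)/def2-TZVP//B3LYP-D3(BJ)/def2-SVP gives a barrier, counted from the separated molecules, that is 1.5 kcal/mol higher, in electronic energy in the gas phase. For the fifth, with B3LYP-D3(BJ)/def2-SVP as the reference, M06-2X/6-311+G(d,p)//B3LYP-D3(BJ)/def2-SVP gives a barrier, counted from the separated molecules, that is 3.6 kcal/mol higher, in electronic energy in the gas phase.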